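The step drawn as `[H]/N=[C:8](\C)[N:4](N)[C:5](N)=[CH2:3]>>[H]/N=[C:8](\C)[CH2:3]/[C:5](N)=[N:4]/N` puts nitrogen groups on three of its four reacting atoms: C8 bears an imine nitrogen with one hydrogen, and also a methyl group; N4 bears an amino group; C5 bears another amino group. The fourth reacting atom, C3, bears two hydrogens. By its class are meant the steps of two public data sets, computed anew, that share its pattern of bonds formed, broken and changed in order between the same elements.

The reactant is an open chain with branches and contains no ring. N4 is a nitrogen with three substituents and no hydrogen: it is bonded to C8, to C5 and to the nitrogen of its amino group. C8 is the carbon of the imine, joined by a double bond to the nitrogen that bears the hydrogen and by single bonds to the methyl carbon and to N4. C5 is an alkene carbon, joined by a double bond to C3 and by single bonds to N4 and to its amino nitrogen. C3 is the methylene end of that double bond. The reacting atoms therefore lie in the sequence C8, N4, C5, C3, and the two ends of this sequence, C8 and C3, share no bond in the reactant.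

In this step C8-C3 forms and N4-C8 breaks. N4-C5 rises to a double bond, and C5-C3 drops to a single bond. At the saddle point the reacting atoms form a ring of four atoms. Every hydrogen stays on its atom. New in the open-chain product is the C8-C3 bond: C3 is now a methylene group linking C8 and C5, and N4, still bearing its amino group, is joined to C5 by a double bond.

Gas phase, electronic energies, barriers from the minimum at the reactant end of the path; the geometries come from B3LYP-D3(BJ)/def2-SVP. At B3LYP/def2-SVP this step's barrier is 46.5 kcal/mol, at B3LYP-D3(BJ)/def2-SVP 47.0 kcal/mol: a move by +0.5 kcal/mol. In its class, 196 steps computed alike, the same change comes to -0.1 kcal/mol in the median and to between -1.3 kcal/mol and +0.7 kcal/mol in eight of ten: this step lies inside that span. A small median move, -0.1 kcal/mol: what counts on a next step of this class computed alike is the allowance, 1.2 kcal/mol around the barrier at B3LYP/def2-SVP with the median added: it held in eight of ten or more of these steps. On this step itself 46.5 kcal/mol with the median added gives 46.4 kcal/mol, 0.6 kcal/mol from the 47.0 kcal/mol at B3LYP-D3(BJ)/def2-SVP: within that allowance; taken as it is, the barrier at B3LYP/def2-SVP misses that at B3LYP-D3(BJ)/def2-SVP by 0.5 kcal/mol; this step is one of the 196 steps counted.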